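Notes to self on the shift in `[H]/N=[CH:2]\[C:7](=[O:9])/[CH:1]=[C:6](/N)O>>[H]/N=[CH:2]\[C:6](N)(O)[CH:1]=[C:7]=[O:9]`. One bond forms, C6-C2, and one bond breaks, C7-C2. Which other reactions change the same two bonds, and how much can they tell me about this one before I look at its own numbers?

Reading the drawings. The reactant `[H]/N=[CH:2]\[C:7](=[O:9])/[CH:1]=[C:6](/N)O` has the imine carbon C2 attached to the ketone carbon C7, which carries O9. C7 is joined to C1, and C1 is double-bonded to C6, the carbon that bears the amino group and the hydroxyl group. In the product `[H]/N=[CH:2]\[C:6](N)(O)[CH:1]=[C:7]=[O:9]` the imine carbon C2 sits on C6. C6 now has four single bonds as drawn: to C2, to C1, to nitrogen and to oxygen. In the drawings C6-C1 drops to a single bond and C7-C1 rises to a double bond. C7 ends up as the middle carbon of a ketene unit, between C1 and O9. So the imine group walks from one end of the C7, C1, C6 chain to the other end. At the saddle point four of the five labelled atoms form a ring, and outside it lies C7-O9, which is drawn as a double bond on both sides and changes only in its computed order.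

What makes a set of reactions comparable to this?

The members of the class share this much: C6-C2 forms, C7-C2 breaks, and C7-C1 and C7-O9 and C6-C1 change their computed bond order, from one reactant molecule, in the RGD1 data set, computed anew at B3LYP-D3(BJ)/def2-SVP. Nothing else is shared by rule. The numbers of the class are counted over 55 of the reactions of this class from the RGD1 data set that we have computed anew, each with a path of our own that joins its two ends.

Lengths come next. How stretched are the two bonds at the saddle points of that set? For the forming bond I note a median C6-C2 length of 1.96 Å at the transition states of the class, with a 90th-percentile C6-C2 length of 2.38 Å. For the breaking bond I only have the upper end of the spread, a 90th-percentile C7-C2 length of 2.33 Å. What does that say for my case when it is kept out of the count? For the forming bond, the class card's estimate of 1.95 Å for C6-C2 at the transition state, made without this reaction, came out 0.16 Å too short. For the breaking bond, the class card's estimate of 1.96 Å for C7-C2 at the transition state, made without this reaction, came out 0.02 Å too long. The optimised saddle point itself has 2.11 Å for C6-C2 and 1.94 Å for C7-C2 at the transition state. Side by side, C6-C2 at the transition state, 2.11 Å, is longer than C7-C2, 1.94 Å. On where the saddle point lies along the path, this is a central transition state.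

Now the energies, convention noted once: unless something else is named, an energy here is an electronic energy at ωB97M-V/def2-TZVP on geometries from B3LYP-D3(BJ)/def2-SVP in the gas phase, and a barrier is counted from the minimum at the reactant end of the path.

How high do barriers of this set run? The anchor is a median barrier of the class of 66.0 kcal/mol in electronic energy above the minimum at the reactant end of the path. Toward the bottom of the spread stands a 10th-percentile barrier of the class of 47.8 kcal/mol. The energy change from end to end in the set is described by a median reaction energy of the class of 6.2 kcal/mol in electronic energy.

How close does the set come for my reaction? Here the class card's estimate of 66.2 kcal/mol for the barrier in electronic energy above the minimum at the reactant end of the path at ωB97M-V/def2-TZVP//B3LYP-D3(BJ)/def2-SVP in the gas phase, made without this reaction, came out 3.0 kcal/mol too high. How good is this kind of estimate across the set itself? The count yields a mean absolute error of 13.1 kcal/mol for the card's own estimate of the barrier in electronic energy (the median of the other members), each member left out in turn.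

Finally the case's own values. For the step from `[H]/N=C\C(=O)/C=C(/N)O` to `[H]/N=C\C(N)(O)C=C=O` the calculation finds a barrier of 63.2 kcal/mol in electronic energy above the minimum at the reactant end of the path at ωB97M-V/def2-TZVP//B3LYP-D3(BJ)/def2-SVP in the gas phase. Between the two ends there is a reaction energy of 10.3 kcal/mol in electronic energy between the minima at the two ends of the path at ωB97M-V/def2-TZVP//B3LYP-D3(BJ)/def2-SVP in the gas phase.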